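This case begins with a single pair of molecules: diazomethane, `[CH2:7]=[N+:2]=[N-:3]`, and the alkene `C/[CH:5]=[CH:8]/Sc1ccccc1`. Diazomethane offers two reacting ends, its methylene carbon C7 and its terminal nitrogen N3, with N2 between them. The alkene offers two ends as well: C5, which bears the methyl group, and C8, which bears the phenylthio group. The two paths start from the same structures and differ in how these ends are paired.

One path, `[CH2:7]=[N+:2]=[N-:3].C/[CH:5]=[CH:8]/Sc1ccccc1>>C[C@H:5]1[CH2:7][N:2]=[N:3][C@@H:8]1Sc1ccccc1`, forms C7-C5 and N3-C8. The phenylthio-bearing carbon is then bonded to N3 in the ring of `C[C@H]1CN=N[C@@H]1Sc1ccccc1`. The other path, `[CH2:7]=[N+:2]=[N-:3].C/[CH:5]=[CH:8]/Sc1ccccc1>>C[C@H:5]1[N:3]=[N:2][CH2:7][C@@H:8]1Sc1ccccc1`, forms C7-C8 and N3-C5, and the phenylthio-bearing carbon is then bonded to C7 in the ring of `C[C@H:5]1[N:3]=[N:2][CH2:7][C@@H:8]1Sc1ccccc1`. In each product, a ring of five atoms has closed, made up of C5, C8, C7, N2 and N3. On each path two bonds form, C5-C8 drops to a single bond and C7-N2 drops to a single bond. N2 and N3 stay joined, and the product is drawn with a double bond between them.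

Three matters are open. How far have the new bonds come at each transition state? How high is each barrier above the separated starting molecules? In what do the two transition states differ?

For the analysis of these structures, charges are IAO charges and bond orders are Wiberg bond orders in the IAO basis, at B3LYP-D3(BJ)/def2-SVP. Take the pairing in which N3 meets C8. The optimised structure has 2.16 Å for C7-C5 and 2.43 Å for N3-C8 at the transition state of the phenylthio-bearing carbon at nitrogen path. Now take the pairing in which N3 meets C5. Its saddle point shows 2.24 Å for C7-C8 and 2.24 Å for N3-C5 at the transition state of the phenylthio-bearing carbon at carbon path, and at the transition state of the phenylthio-bearing carbon at carbon path, C7-C8 and N3-C5 are about equally far along. As for the position of these saddle points on the way to the rings, the transition state is early in both paths.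

How high do the two saddle points stand? Energies enter the discussion here, and barriers are counted from the separated molecules; unless something else is named they are given in electronic energy, in the gas phase, at ωB97M-V/def2-TZVP//B3LYP-D3(BJ)/def2-SVP. In the calculation, going from the phenylthio-bearing carbon at nitrogen path to the phenylthio-bearing carbon at carbon path lowers the barrier in electronic energy above the separated molecules at ωB97M-V/def2-TZVP//B3LYP-D3(BJ)/def2-SVP in the gas phase by 1.9 kcal/mol, from 18.6 kcal/mol to 16.7 kcal/mol. With both barriers now stated, the phenylthio-bearing carbon at carbon path is favoured over the phenylthio-bearing carbon at nitrogen path, of the paths computed.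

The two rings themselves are the next question. Does the order of the barriers carry over to the products? The reaction energy in electronic energy between the separate, relaxed molecules of the two sides at ωB97M-V/def2-TZVP//B3LYP-D3(BJ)/def2-SVP in the gas phase on the phenylthio-bearing carbon at carbon path, -37.9 kcal/mol, is higher than that on the phenylthio-bearing carbon at nitrogen path, -39.2 kcal/mol.

Charge is the remaining measure at the saddle points, and it can be read atom by atom. On the diazomethane side, the two paths are about the same in the charge on C7 and the charge on N3, all at the transition state. The alkene carbons carry the contrast between the pairings, and the calculation places C8 with a charge of -0.31 e at the transition state of the phenylthio-bearing carbon at nitrogen path beside C5 with a charge of -0.13 e. The same two atoms appear in the other pairing as C8 with a charge of -0.27 e at the transition state of the phenylthio-bearing carbon at carbon path and C5 with a charge of -0.13 e.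

A second pair of barriers can be set beside the pair given above, and the reader can compare the two gaps directly. One pairing has a barrier on the phenylthio-bearing carbon at nitrogen path of 14.3 kcal/mol in electronic energy above the separated molecules at B3LYP-D3(BJ)/def2-SVP in the gas phase. The other has a barrier on the phenylthio-bearing carbon at carbon path of 13.3 kcal/mol in electronic energy above the separated molecules at B3LYP-D3(BJ)/def2-SVP in the gas phase.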